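The forecaster could see the drawn structures, the bonds that change, the level and the medium; it could see no number from the calculation. The step runs `C[C:6]1(C)[CH:5]=[CH:4][CH:2]=[C:3](C(F)(F)F)[S:1]1>>C[C:6](C)=[CH:5]/[CH:4]=[CH:2]\[C:3](C(F)(F)F)=[S:1]`. The step drawn here, read from left to right, is a six-electron ring opening of a 2H-thiopyran, in which the bond from sulfur to the saturated ring carbon breaks, to an open-chain thiocarbonyl compound with a cis middle double bond.

The ring has six atoms: S1, C3, C2, C4, C5 and C6. S1 is joined to C3, which bears the trifluoromethyl group, and to C6, which bears two methyl groups. C6 is the saturated ring carbon, and the ring as drawn has its double bonds at C5-C4 and C2-C3. In the step S1-C6 breaks. C5-C4 and C2-C3 drop to single bonds, and S1-C3, C6-C5 and C4-C2 rise to double bonds.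

The forecaster pictured six electrons reorganizing in a cyclic array as the ring twisted open. It reasoned that C6 would take on some positive character as S1-C6 stretched, and that the two methyl groups would stabilize it and lower the barrier. The trifluoromethyl group on C3 was thought to pull electron density from the carbon that becomes the thiocarbonyl carbon, and that should make the open form less comfortable. The forecaster argued that the new carbon-sulfur double bond would be a weak replacement for the ring's sigma bond and conjugation. The ring should therefore be the more stable side, and the opening should run uphill. The forecaster guessed a figure for the barrier from these points. S1-C6 should start near a normal single-bond length and should stretch a good deal before the electrons redistribute. The forecaster guessed a figure for that stretched bond too. The forecaster judged the transition state central.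

Now to the calculation. The level is ωB97M-V/def2-TZVP//B3LYP-D3(BJ)/def2-SVP in the gas phase and the energies are given in electronic energy, unless something else is named; a barrier is counted from the minimum at the reactant end of the path. The barrier to opening the ring comes out as a 33.1 kcal/mol barrier in electronic energy above the minimum at the reactant end of the path at ωB97M-V/def2-TZVP//B3LYP-D3(BJ)/def2-SVP in the gas phase. The blind forecast of 30.0 kcal/mol for the barrier in electronic energy above the minimum at the reactant end of the path at ωB97M-V/def2-TZVP//B3LYP-D3(BJ)/def2-SVP in the gas phase came out 3.1 kcal/mol too low. The step also carries a 25.8 kcal/mol reaction energy in electronic energy between the minima at the two ends of the path at ωB97M-V/def2-TZVP//B3LYP-D3(BJ)/def2-SVP in the gas phase.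

Next is the bond that breaks. The optimised structures have S1-C6 measuring 1.86 Å at the reactant end of the path, then S1-C6 measuring 2.65 Å at the transition state. The forecast of 2.45 Å for S1-C6 came out 0.20 Å too short.

How far have the other bonds moved, and what happens on the two atoms that part? By bond order is meant the Wiberg bond order in the IAO basis, by charge the IAO charge, at B3LYP-D3(BJ)/def2-SVP. Along the path the bonds change in one stage. At one end of the breaking bond the calculation has a charge of 0.17 e on S1 at the reactant end of the path, then a charge of -0.05 e on S1 at the transition state. At the other end it has a charge of -0.01 e on C6 at the reactant end of the path, then a charge of 0.14 e on C6 at the transition state.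

The breaking bond itself appears as S1-C6 with a bond order of 0.28. The saddle point has S1-C3 with a bond order of 1.50, C6-C5 with a bond order of 1.45 and C4-C2 with a bond order of 1.43. The two double bonds of the ring as drawn appear as C5-C4 with a bond order of 1.38 and C2-C3 with a bond order of 1.36. S1-C6 stands at 75% of its change in bond order. The blind forecast that the transition state would be central does not hold: the saddle point is late.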